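`C([CH2:3][CH2:1][C:5](=[O:9])[NH:8][c:7]1[c:6](C(=[O:2])NC2CC2)sc2nc(c(c(C)c12)Cl)OC)CC`

On C5 of the moving bond sit the carbonyl oxygen O9 and a straight alkyl chain entered through C1; on N8 sit H8 and the ring carbon C7. The whole molecule is drawn here: `C([CH2:3][CH2:1][C:5](=[O:9])[NH:8][c:7]1[c:6](C(=[O:2])NC2CC2)sc2nc(c(c(C)c12)Cl)OC)CC`. C7 belongs to a sulfur-bearing ring fused to a pyridine ring that carries methyl, chloro and methoxy groups. The ring neighbour of C7, C6, carries a second amide, with the carbonyl oxygen O2 and a cyclopropyl group on its nitrogen. The step is a rotation about the bond from carbon to nitrogen in an N-aryl amide. The drawing fixes the connections and leaves the motion open. The energies and structures were computed with a neural network potential named OrbMol v2. Several questions follow from the drawing. Which groups change sides of the moving bond, and how do they stand halfway? Does C5-N8 stretch on the way over, and does C5-O9 respond? Do the three bonds at N8 stay in one plane? What becomes of the contact between H8 and O2? Which joints beyond C5-N8 move along? What does the passage cost, and where does the second minimum lie?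

At the start C7 stands on the side of O9, and at the end H8 does. The torsion angle O9-C5-N8-H8 reads 48° in the transition state, against about -160° at the start and about 0° at the end. The torsion O9-C5-N8-C7 reads -81° in the transition state, against about -20° at the start and about 170° at the end. At the saddle point both groups on N8 lean toward O9, one on each face of the carbonyl plane. Only one of the two ways over the top was followed. The bonds at the carbonyl carbon answer next. C5-N8 passes from 1.39 Å through 1.47 Å at the saddle point to 1.38 Å. C5-O9 moves from 1.21 Å at the start to 1.20 Å in the transition structure and to 1.22 Å at the end. At the nitrogen, the angles give the shape. The total of the bond angles around N8 goes from 348° at the start to about 340° at the saddle point and to 360° at the end. The second amide enters through its oxygen. H8···O2 runs from 2.0 Å through 4.0 Å in the transition state to 3.6 Å. The neighbouring joints take part on both sides of the moving bond. The group joined through C1-C5 turns as well. At the start the torsion angle C3-C1-C5-O9 is about -20°, at the transition state -58°, at the end about -30°. A turn about N8-C7 comes with the motion. The departure from flat about N8-C7 runs from about 65° through about 15° at the saddle point to about 80°.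

Gas-phase electronic energy is meant, measured from the first minimum. The passage over the saddle point meets a 21.3 kcal/mol barrier. The path was traced from one initial conformer. The second minimum sits 6.8 kcal/mol above the first, and the saddle point demands 14.5 kcal/mol for the reverse step. OrbMol v2 mimics ωB97M-V/def2-TZVPD.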